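The question is at what point of its path the saddle point of this step stands, and where that places the step among the others of its class.

In the carbodiimide `CN=[C:7]=[N:4]C` the carbon C7 sits between two nitrogens and is drawn with a double bond to each of them. One of these nitrogens is N4, which carries a methyl group. The other has no label and carries a methyl group as well. C7 itself bears no hydrogen and no carbon group.

In the carboxylic acid `c1coc([C:6](=[O:1])[OH:5])n1` the carbon C6 carries the doubly bonded oxygen O1 and the hydroxyl oxygen O5, and O5 holds the hydrogen H5. The ring of the acid has five members, with one oxygen and one nitrogen among them. C6 is joined to the ring carbon that stands between that ring oxygen and that ring nitrogen.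

The reaction as drawn is `CN=[C:7]=[N:4]C.c1coc([C:6](=[O:1])[OH:5])n1>>C/N=[C:7](/[NH:4]C)[O:1][C:6](c1ncco1)=[O:5]`. As drawn, from left to right, this step is an addition of a carboxylic acid to a carbodiimide over a ring of six, giving the O-acylisourea.

The account of the step starts at the acid hydrogen. H5 is bonded to O5 on the left of the arrow and to N4 on the right: O5-H5 breaks and N4-H5 forms. The third drawn change joins the two molecules: O1 bonds to C7, and C7-O1 is the new bond between them. That makes two bonds that form and one that breaks, all within the same step.

The drawn bonds around these atoms change as well. N4-C7 drops to a single bond, and N4 now carries its methyl group, the former H5 and C7. O1-C6 drops to a single bond, and C6-O5 rises to a double bond. The two oxygens of the acid thus trade roles: O1 becomes the bridge between C6 and C7, and O5 becomes the doubly bonded oxygen.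

In the product C7 carries O1, N4 and the methyl-bearing nitrogen without a label, and its double bond to that nitrogen remains as drawn. C6 stays joined to the ring, and the ring is drawn alike on both sides of the arrow.

Counted from the complex of the two partners, the energies are electronic, at B3LYP-D3(BJ)/def2-SVP in the gas phase; how far a bond has come is measured by the share made of its change in Wiberg bond order from end to end of the path. The step has a barrier of 13.6 kcal/mol and a reaction energy of -6.4 kcal/mol. At the saddle point N4-H5 measures 1.13 Å (bond order 0.60), C7-O1 measures 2.14 Å (bond order 0.20) and O5-H5 measures 1.41 Å (bond order 0.27). At the saddle point the three forming and breaking bonds have come 51% of their way on the mean; its class, 47 steps computed alike, has a median of 48%, with eight of ten from 43% to 51%: this step lies at the upper edge of that span, within a point of its end. Cut in two at their median reaction energy, -5.9 kcal/mol, these steps part so: the more downhill half has its saddle points at a median of 47%, the other half at 50%: in this class the bonds have come less far at the saddle points of the more downhill steps; this step is of the more downhill half. Three classes, computed alike and ordered by their median reaction energies, each with that median and, behind it, the median of how far the bonds have come at its saddle points: a diimide reduction of an alkene, 231 steps: -71.4 kcal/mol, 21%; a [2+2] cycloaddition of two ketenes to a cyclobutane-1,3-dione, 37 steps: -27.5 kcal/mol, 39%; this step's class, 47 steps: -5.9 kcal/mol, 48%. In this step's class the bonds have come within 5 points of the class's median in eight of ten or more of the steps: so much to allow for on a next step of the class; less far the more downhill that next step is.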